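`O=[C:7]=[C:2](Cl)Cl.CC[C:6]#[C:9][Si](C)(C)C`

The bonds that have to form are C2-C9 and C7-C6, in the reaction `O=[C:7]=[C:2](Cl)Cl.CC[C:6]#[C:9][Si](C)(C)C>>CC[C:6]1=[C:9]([Si](C)(C)C)[C:2](Cl)(Cl)[C:7]1=O`. The step drawn here, read from left to right, is a [2+2] cycloaddition of a ketene with an alkyne to a cyclobutenone. In the ketene `O=[C:7]=[C:2](Cl)Cl`, C7 carries the oxygen by a double bond and is joined by a second double bond to C2, which bears two chlorine atoms. In the alkyne `CC[C:6]#[C:9][Si](C)(C)C`, the triple bond C6-C9 has two different substituents: C6 bears an ethyl group and C9 a trimethylsilyl group, attached through silicon. The new bond C2-C9 links the dichlorinated carbon of the ketene to the silylated carbon of the alkyne, and the new bond C7-C6 links the carbonyl carbon to the carbon with the ethyl group. C2-C7 drops to a single bond, and C6-C9 is drawn as a double bond in the product. The product `CC[C:6]1=[C:9]([Si](C)(C)C)[C:2](Cl)(Cl)[C:7]1=O` contains a new four-membered carbon ring. In that ring, C2 bears two chlorine atoms and has four single bonds, C7 is a ketone carbon, and C6 and C9 form the ring alkene.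

On geometries from B3LYP-D3(BJ)/def2-SVP throughout: electronic energies in the gas phase, with barriers from the separated molecules. At B3LYP-D3(BJ)/def2-SVP this step's barrier is 3.0 kcal/mol, at B3LYP-D3(BJ)/def2-TZVP 7.3 kcal/mol: a move by +4.3 kcal/mol. Computed alike, 102 steps of its class show a median move of +3.0 kcal/mol; eight of ten of those steps lie between +2.2 kcal/mol and +4.3 kcal/mol: this step lies at the upper edge of that span. For a next step of this class computed alike, add the class's median to its barrier at B3LYP-D3(BJ)/def2-SVP and allow 1.3 kcal/mol either way for the barrier at B3LYP-D3(BJ)/def2-TZVP: eight of ten or more of the counted steps lay inside. This step's own two misses: 4.3 kcal/mol with nothing added, 1.3 kcal/mol with the median added (6.0 kcal/mol against 7.3 kcal/mol); the second is within the allowance. This step is itself among the 102 steps counted.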